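Take the four-membered ring in `C[C@H:1]1[C:7](=O)[CH:9]=[C:4]1CC#N` and walk round it with me. C1 carries a methyl group and one hydrogen. Its neighbour C7 is the carbonyl carbon. C9 carries one hydrogen and is joined to C4 by the ring double bond, and C4 carries a methylene group that ends in a cyano group.

Now look at the whole step as drawn: `C[C@H:1]1[C:7](=O)[CH:9]=[C:4]1CC#N>>C/[CH:1]=[C:4](/CC#N)[CH:9]=[C:7]=O`. What changes between the two sides? C7-C1 breaks, and the ring opens. C7-C9 rises to a double bond, C4-C1 rises to a double bond, and C9-C4 drops to a single bond. As drawn, from left to right, this step is an electrocyclic ring opening of a cyclobutenone to a vinylketene.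

How high is the climb to the saddle point? Does the answer change with the kind of energy you quote? And does it change with the method, on the same geometries?

You need a convention before you can quote anything. The setting, unless another is named: electronic energy, ωB97M-V/def2-TZVP//B3LYP-D3(BJ)/def2-SVP, the gas phase, with a barrier measured from the reactant at its lowest located minimum. On that convention, the ring opening has a barrier of 31.8 kcal/mol above the reactant at its lowest located minimum, in electronic energy at ωB97M-V/def2-TZVP//B3LYP-D3(BJ)/def2-SVP in the gas phase.

Now go from one kind of energy to the next. Zero-point energy is the vibrational energy that a molecule keeps even in its lowest vibrational state. With that term included, you have a barrier of 30.2 kcal/mol above the reactant at its lowest located minimum, in electronic energy with zero-point energy at ωB97M-V/def2-TZVP//B3LYP-D3(BJ)/def2-SVP in the gas phase. What about enthalpy? The ring opening has a barrier of 30.2 kcal/mol above the reactant at its lowest located minimum, in enthalpy at ωB97M-V/def2-TZVP//B3LYP-D3(BJ)/def2-SVP in the gas phase. Free energy is next, and there you read a barrier of 30.1 kcal/mol above the reactant at its lowest located minimum, in free energy (harmonic, 1 atm) at ωB97M-V/def2-TZVP//B3LYP-D3(BJ)/def2-SVP in the gas phase. You can also state that move as a shift: going from electronic energy to free energy (harmonic, 1 atm) at B3LYP-D3(BJ)/def2-SVP in the gas phase lowers the barrier, counted from the reactant at its lowest located minimum, by 1.7 kcal/mol. And the low modes? Treat them after Grimme and you get a barrier of 30.2 kcal/mol above the reactant at its lowest located minimum, in free energy (low modes after Grimme, 1 atm) at ωB97M-V/def2-TZVP//B3LYP-D3(BJ)/def2-SVP in the gas phase. Change the standard state and the harmonic free energy comes to a barrier of 30.1 kcal/mol above the reactant at its lowest located minimum, in free energy (harmonic, 1 M) at ωB97M-V/def2-TZVP//B3LYP-D3(BJ)/def2-SVP in the gas phase. With the Grimme treatment at that standard state, you find a barrier of 30.2 kcal/mol above the reactant at its lowest located minimum, in free energy (low modes after Grimme, 1 M) at ωB97M-V/def2-TZVP//B3LYP-D3(BJ)/def2-SVP in the gas phase.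

Now keep the structures and change the method. With the saddle point and the minima on both sides kept as optimised at B3LYP-D3(BJ)/def2-SVP, the barrier in electronic energy above the reactant at its lowest located minimum in the gas phase comes to 28.7 kcal/mol at B3LYP-D3(BJ)/def2-SVP, 29.5 kcal/mol at B3LYP/6-31G(d), 31.0 kcal/mol at M06-2X/def2-TZVP, 33.3 kcal/mol at ωB97X-D/6-311+G(d,p) and 31.8 kcal/mol at ωB97M-V/def2-TZVP.

Take the shifts one at a time. Going from B3LYP-D3(BJ)/def2-SVP to B3LYP/6-31G(d)//B3LYP-D3(BJ)/def2-SVP, in electronic energy in the gas phase, moves the barrier, counted from the reactant at its lowest located minimum, by 0.8 kcal/mol: the two values count as about the same. Next, going from B3LYP-D3(BJ)/def2-SVP to M06-2X/def2-TZVP//B3LYP-D3(BJ)/def2-SVP, in electronic energy in the gas phase, raises the barrier, counted from the reactant at its lowest located minimum, by 2.3 kcal/mol. And then, going from B3LYP-D3(BJ)/def2-SVP to ωB97X-D/6-311+G(d,p)//B3LYP-D3(BJ)/def2-SVP, in electronic energy in the gas phase, raises the barrier, counted from the reactant at its lowest located minimum, by 4.6 kcal/mol.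

Where does the step lead? It leads to `C/C=C(\C=C=O)CC#N`. The step has a reaction energy of -1.3 kcal/mol between the minima at the two ends of the path, in electronic energy at ωB97M-V/def2-TZVP//B3LYP-D3(BJ)/def2-SVP in the gas phase. It also has a reaction energy of -3.2 kcal/mol between the minima at the two ends of the path, in electronic energy at B3LYP-D3(BJ)/def2-SVP in the gas phase.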